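In the step drawn as `C/[CH:1]=[CH:8]/CCC/[CH:9]=[C:7](\C(F)(F)F)[CH:3]=[CH2:6]>>C[C@@H:1]1[CH2:6][CH:3]=[C:7](C(F)(F)F)[C@H:9]2CCC[C@H:8]21`, a trifluoromethyl group sits on C7 and a methyl group sits on C1. C6 is a methylene end joined to C3, and C7 stands between C3 and C9. C8 and C9 carry the two ends of a chain of three methylene groups. The new bonds are C6-C1 and C9-C8. In the same step C3-C7 rises to a double bond, and C6-C3, C7-C9 and C1-C8 each drop to a single bond. The drawn product holds a six-membered ring fused to a five-membered ring.

The step drawn here, read from left to right, is an intramolecular Diels-Alder reaction.

From the structures alone a forecaster would expect a poor electronic match between the electron-poor diene and the plain alkyl-substituted alkene. The forecaster reasoned that no strong donor-acceptor pull would lower the barrier. The forecaster judged that the tether would help by fixing the partners near each other. The forecaster expected a barrier in the range of thermal cycloadditions between unactivated partners. The forecaster reasoned that the trifluoromethyl group would withdraw density most strongly from C9, and that the tether would hold C9 closest to the alkene. The forecaster concluded that C9-C8 would change before C6-C1. The transition state should sit at a central point of the path, with both new bonds partly formed. The forecaster expected a single stage through one transition state, with no intermediate.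

In what follows, energies are given in electronic energy at B3LYP-D3(BJ)/def2-SVP in the gas phase, unless something else is named, and a barrier is counted from the minimum at the reactant end of the path. The charges are IAO charges and the bond orders are of Wiberg's kind, in the IAO basis. The shape of the transition state is cis: at the ring fusion on C9-C8, the two atoms on C8 and C9 that lie in neither ring are on the same side of that bond.

Begin with C6-C1 and C9-C8: at 24% of the stretch of the path in which the bonds change the electronic energy at B3LYP-D3(BJ)/def2-SVP in the gas phase is 17.4 kcal/mol above the minimum at the reactant end of the path, with C6-C1 at 2.50 Å (bond order 0.14), C9-C8 at 2.49 Å (0.13).

Where does the transition state lie? The transition state lies at 45% of the stretch of the path in which the bonds change. The blind forecast that the transition state would be central does not hold: judged by how far the bond changes have come, the transition state is early.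

How high is the saddle point? The climb to it defines a barrier in electronic energy above the minimum at the reactant end of the path at B3LYP-D3(BJ)/def2-SVP in the gas phase that comes to 21.4 kcal/mol. Beside it stands a barrier in electronic energy above the minimum at the reactant end of the path at ωB97M-V/def2-TZVP//B3LYP-D3(BJ)/def2-SVP in the gas phase that comes to 26.2 kcal/mol. On the barrier itself, the blind forecast of 27.0 kcal/mol for the barrier in electronic energy above the minimum at the reactant end of the path at B3LYP-D3(BJ)/def2-SVP in the gas phase was 5.6 kcal/mol too high.

Do C6-C1 and C9-C8 change together or one after the other? At the transition state, C6-C1 and C9-C8 are about equally far along. C6-C1 is half changed at 54% of the stretch of the path in which the bonds change, and C9-C8 is half changed at 56% of that stretch. The blind forecast that C9-C8 would change before C6-C1 along the path stays open: the calculation does not settle it. As for the course of the path, the forecast that the path would run in one stage holds: the path runs in one stage.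

Now take C6-C1 and C9-C8: at 73% of the stretch of the path in which the bonds change the electronic energy at B3LYP-D3(BJ)/def2-SVP in the gas phase is 7.0 kcal/mol above the minimum at the reactant end of the path, with C6-C1 at 1.93 Å (bond order 0.77), C9-C8 at 2.00 Å (0.73).

The point at 73% of that stretch is not the path's end: its energy stands 40.5 kcal/mol above the minimum at the product end of the path. The step has a -33.5 kcal/mol reaction energy in electronic energy between the minima at the two ends of the path at B3LYP-D3(BJ)/def2-SVP in the gas phase.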